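What strikes the eye first in `C[Si](C)(C)/[CH:2]=[CH:8]/[CH2:3][O:1][C:4](C(F)(F)F)=[NH:9]>>C[Si](C)(C)[C@@H:2]([CH:8]=[CH2:3])[NH:9][C:4](C(F)(F)F)=[O:1]`? The forecaster thought first of the gain: a carbon-nitrogen double bond should give way to a stronger carbon-oxygen double bond. The step drawn here, read from left to right, is a [3,3]-sigmatropic rearrangement of an allylic imidate to an amide (the Overman type).

Reading the left side atom by atom, O1 links C3 to C4, N9 is doubly bonded to C4, and C8 stands between C2 and C3. On the right, N9 is bonded to C2, O1 is doubly bonded to C4, and the carbon-carbon double bond has moved from C8-C2 to C3-C8. So N9-C2 forms and O1-C3 breaks. The trimethylsilyl group sits on C2. The trifluoromethyl group sits on C4.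

The forecaster concluded that the step should be clearly exergonic. It reasoned that the shift should be fairly synchronous. It concluded that the transition state would be central. The silyl group on C2 was thought to nudge the barrier upward. The forecaster reasoned that the trifluoromethyl group would weaken N9 as a nucleophile, and it expected a second upward nudge from that. With both nudges in mind, it guessed a figure for the barrier. It expected the forming N9-C2 distance to be somewhat longer than the breaking O1-C3 distance, and it guessed a figure for each.

What has to be known before anything else is the shape of the saddle point. In the calculation it is a chair, with the reacting atoms forming a ring of six.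

How long is the new bond at that point? The optimised structure has N9-C2 at 2.25 Å at the transition state, and the path ends with N9-C2 at 1.47 Å at the product end of the path. The blind forecast of 2.10 Å for N9-C2 at the transition state is 0.15 Å shorter than the calculated value and counts as a hit.

And the bond that is being lost? The path starts with O1-C3 at 1.45 Å at the reactant end of the path and reaches O1-C3 at 2.04 Å at the transition state. The forecast of 2.00 Å for O1-C3 is 0.04 Å shorter than the calculated value and counts as a hit.

A distance by itself does not say how much bond is left, so a second measure is needed. The charges are IAO charges and the bond orders are of Wiberg's kind, in the IAO basis, at B3LYP-D3(BJ)/def2-SVP. The two bonds in question carry a bond order of 0.29 for N9-C2 at the transition state and a bond order of 0.33 for O1-C3.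

What of the remaining bonds of the ring? Around C4 the calculation has a bond order of 1.42 for C4-O1 and a bond order of 1.53 for N9-C4. Along the three-carbon chain it has a bond order of 1.46 for C3-C8 and a bond order of 1.48 for C8-C2.

How far along is each of the two main bonds? N9-C2 stands at 30% of its change in bond order, and O1-C3 stands at 63% of its change in bond order. The two forming and breaking bonds have made 47% of their change in bond order on average, and the saddle point has a synchronicity of 0.64 at the transition state. The shift is less synchronous than the forecaster expected. The blind forecast that the transition state would be central holds: this is a central transition state. As for the sequence, along the path N9-C2 lags behind O1-C3. The path has a single stage.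

Does charge shift on the atoms at the two main bonds? The oxygen goes from a charge of -0.32 e on O1 at the reactant end of the path to a charge of -0.43 e on O1 at the transition state. The receiving carbon goes from a charge of -0.41 e on C2 at the reactant end of the path to a charge of -0.28 e on C2 at the transition state.

That leaves the energies, and a sceptic wants to know what each one is counted against. Unless something else is named, an energy here is a free energy (low modes after Grimme, 1 M) at M06-2X/def2-TZVP on geometries from B3LYP-D3(BJ)/def2-SVP in the gas phase, and a barrier is counted from the reactant at its lowest located minimum. Between the two ends of the step lies a reaction energy in free energy (low modes after Grimme, 1 M) between the separate, relaxed molecules of the two sides at M06-2X/def2-TZVP//B3LYP-D3(BJ)/def2-SVP in the gas phase that comes to -13.1 kcal/mol.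

How high is the climb, and how much does that answer depend on the functional? On the geometries optimised at B3LYP-D3(BJ)/def2-SVP, the saddle point's and those of the minima on both sides, the barrier in free energy (low modes after Grimme, 1 M) above the reactant at its lowest located minimum in the gas phase comes to 30.1 kcal/mol at B3LYP-D3(BJ)/def2-SVP, 34.3 kcal/mol at B3LYP/6-31G(d), 36.0 kcal/mol at ωB97M-V/def2-TZVP, 37.7 kcal/mol at ωB97X-D/def2-SVP and 38.7 kcal/mol at M06-2X/def2-TZVP. The blind forecast of 27.0 kcal/mol for the barrier in free energy (low modes after Grimme, 1 M) above the reactant at its lowest located minimum at M06-2X/def2-TZVP//B3LYP-D3(BJ)/def2-SVP in the gas phase lies 11.7 kcal/mol under the calculated value.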